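`C[S@@+:4]([CH2-:5])[CH2:3][CH2:2]c1ccco1`

The sulfur S4 carries a positive charge and three carbon groups: a methyl group, the negatively charged methylene C5, and the methylene C3. C3 is joined to C2, and C2 bears two hydrogens, one of them H2, along with a furan ring attached through the ring carbon next to oxygen. S4 is drawn as a stereocentre. The step as drawn is `C[S@@+:4]([CH2-:5])[CH2:3][CH2:2]c1ccco1>>C[S:4][CH3:5].c1coc([CH:2]=[CH2:3])c1`. The step drawn here, read from left to right, is an alpha',beta elimination of a free sulfonium ylide over five centres, the ylide carbon taking the beta hydrogen, giving an alkene and a sulfide. The reactant is a single molecule, `[CH2-:5][S@+:4](C)[CH2:3][CH2:2]c1ccco1`, and its atoms C2, C3, S4 and C5 lie in one chain, with H2 on C2 at one end and the negative charge on C5 at the other. H2-C5 forms and H2-C2 breaks. C3-S4 breaks, and C2-C3 rises to a double bond. Two neutral molecules stand on the right. In the sulfide `C[S:4][CH3:5]`, C5 is a new methyl group with three hydrogens, and S4 has lost its stereocentre and its charge. In `[CH2:3]=[CH:2]c1ccco1`, the furan ring has a new vinyl group, with one hydrogen on C2 and two on C3. B3LYP-D3(BJ)/def2-SVP, gas phase, for energies, geometries and harmonic frequencies alike; in this class one molecule passes through the saddle point, and both barriers count from the reactant at its lowest located minimum. Vibrations keep half a quantum each even at absolute zero: the zero-point energy; its change on the way to the saddle point goes into the barrier. This step's barrier is 6.2 kcal/mol in electronic energy and 3.9 kcal/mol with zero-point energy: a correction of -2.3 kcal/mol. With 62 of the class's steps counted the median correction is -2.2 kcal/mol; four in five range from -2.4 kcal/mol to -1.9 kcal/mol; the step told here lies inside that range. Once 2.2 kcal/mol was taken off, the electronic barrier came within the margin, 0.3 kcal/mol, of the barrier with zero-point energy in at least four of five counted steps; estimate a further step likewise. Here: 6.2 kcal/mol less 2.2 kcal/mol leaves 4.0 kcal/mol, against 3.9 kcal/mol computed: 0.1 kcal/mol apart, inside the margin.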